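Bonds to make and break in `CCC/[C:3](C)=[S+:5]/[O-:2].C[C:6]#[C:8]C=O>>CCC[C@@:3]1(C)[S:5][O:2][C:8](C=O)=[C:6]1C`: C3-C6 and O2-C8 form, C3-S5 drops to a single bond, and C6-C8 drops to a double bond.

The step drawn here, read from left to right, is a 1,3-dipolar cycloaddition of a sulfine (a thiocarbonyl oxide) to an alkyne.

Now the partners, one at a time. The sulfine `CCC/[C:3](C)=[S+:5]/[O-:2]` has a three-atom unit, C3, S5, O2, as its reacting part. C3 is double-bonded to S5, and S5 is singly bonded to O2. The formal charges sit on the two heteroatoms: plus on S5, minus on O2. C3 is the carbon end of the unit and carries two alkyl groups, a methyl group and a propyl chain of three carbons. It has no hydrogen.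

The alkyne `C[C:6]#[C:8]C=O` has its triple bond between C6 and C8. C6 carries a methyl group. C8 carries an aldehyde group, so the carbonyl carbon is bonded directly to C8. Note to self: the aldehyde oxygen is a spectator as drawn, and O2 is the sulfine oxygen, so keep those two apart. Neither alkyne carbon has a hydrogen.

Pairing, as drawn: each new bond ties one end of the three-atom unit to one alkyne carbon, C3 to C6 and O2 to C8. The methyl-bearing alkyne carbon goes to the carbon end, and the aldehyde-bearing alkyne carbon goes to the oxygen end.

The product `CCC[C@@:3]1(C)[S:5][O:2][C:8](C=O)=[C:6]1C` has a ring of five members as drawn, running C3, S5, O2, C8, C6 and back to C3. C3 now has four single bonds, to the methyl group, the propyl chain, S5 and C6, and it is drawn as a stereocentre with one configuration. C6 and C8 share the one double bond of the ring. C6 still has its methyl group, and C8 has its aldehyde group plus O2. The formal charges are gone from S5 and O2. S5-O2 is drawn as a single bond in both the sulfine and the product.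

At the saddle point the reacting atoms C3, C6, C8, O2 and S5 form a ring of five atoms.

Energies are electronic, at B3LYP-D3(BJ)/def2-SVP in the gas phase, counted from the complex of the two partners; how far a bond has come means the share made of its change in Wiberg bond order between the path's two ends. 20.9 kcal/mol is the barrier, -51.2 kcal/mol the reaction energy. The saddle point has C3-C6 at 2.19 Å (bond order 0.37) and O2-C8 at 2.17 Å (bond order 0.27). The 405 steps of its class, computed alike, have a median of 30% for how far the two forming bonds have come at the saddle point, and eight of ten lie between 28% and 31%; here it is 32% on the mean: this step lies at the upper edge of that span. Of these steps the half with a reaction energy of -57.5 kcal/mol or under has its saddle points at a median of 29%, the other half at 30%: in this class the two halves do not part clearly; this step is of the less downhill half. Three classes, computed alike and ordered by their median reaction energies, each with that median and, behind it, the median of how far the bonds have come at its saddle points: this step's class, 405 steps: -57.5 kcal/mol, 30%; a 1,3-dipolar cycloaddition of a diazo compound to an alkene, 657 steps: -23.3 kcal/mol, 34%; an electrocyclic ring opening of a cyclobutene, 210 steps: -9.5 kcal/mol, 45%. A basis as small as def2-SVP describes oxidised sulfur poorly. With the geometries unchanged, a better level, ωB97M-V/def2-TZVP, gives this step a barrier of 28.6 kcal/mol and a reaction energy of -42.2 kcal/mol. At ωB97M-V/def2-TZVP the median reaction energy for this step's class would be about -50 kcal/mol in place of -57.5 kcal/mol. At ωB97M-V/def2-TZVP the median reaction energy for the 1,3-dipolar cycloaddition of a diazo compound to an alkene would be about -31 kcal/mol in place of -23.3 kcal/mol.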